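What bonds have to be made and broken in `[N-:3]=[N+:5]=[O:8].CN(C)C(=O)[C:9]#[CH:2]>>CN(C)C(=O)[c:9]1[o:8][n:5][n:3][cH:2]1`, and what does each molecule look like?

Two bonds have to be made, O8-C9 and N3-C2, and no bond breaks. The step drawn here, read from left to right, is a 1,3-dipolar cycloaddition of nitrous oxide to an alkyne.

Nitrous oxide is a chain of three atoms: N3 at one end with a formal negative charge, N5 in the middle with a formal positive charge, and O8 at the other end. N3 and O8 each have one bonding partner, N5, and both are drawn with a double bond to it. The other reactant is a terminal alkyne with the triple bond C9-C2. C2 carries one hydrogen. C9 carries the carbonyl carbon of a dimethylamide group, whose nitrogen holds two methyl groups. The product side shows one molecule with no formal charges, built on a five-membered ring of O8, N5, N3, C2 and C9. O8-N5 drops to a single bond. C9-C2 drops from a triple to a double bond and is a ring bond in the product. In that ring, O8 stands on the carbon with the dimethylamide group, and N3 stands on the carbon with the hydrogen.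

One set of geometries, optimised at B3LYP-D3(BJ)/def2-SVP, serves both levels; reaction energies are differences between the separate, relaxed molecules of the two sides; the comparison is of electronic energies in the gas phase. This step's reaction energy reads -44.4 kcal/mol at B3LYP-D3(BJ)/def2-SVP and -38.2 kcal/mol at B3LYP-D3(BJ)/def2-TZVP: the reaction energy shifts by +6.2 kcal/mol. Within the class, over 119 counted steps, the shift has its median at +5.8 kcal/mol; +5.3 kcal/mol to +6.3 kcal/mol holds eight of ten; this step, one of those counted, lies inside that span. Given a further step of the class, the reaction energy at B3LYP-D3(BJ)/def2-TZVP is estimated as the one at B3LYP-D3(BJ)/def2-SVP plus 5.8 kcal/mol, give or take 0.5 kcal/mol, that span's farthest reach from its median; the margin is on the shift between the two levels alone, not on how accurate either level is. For this step the rule yields -44.4 kcal/mol plus 5.8 kcal/mol, that is -38.6 kcal/mol; the value computed at B3LYP-D3(BJ)/def2-TZVP is -38.2 kcal/mol, a gap of 0.4 kcal/mol, inside the margin; taken over unchanged, the value at B3LYP-D3(BJ)/def2-SVP would lie 6.2 kcal/mol from the one at B3LYP-D3(BJ)/def2-TZVP.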